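Notes to self on the ring contraction of `C[c:1]1o[nH:6][c:3](=[O:5])[c:8]1C` to `C[C:1]1([C:8](C)=[C:3]=[O:5])O[NH:6]1`. Start with what the drawings show. The reactant is a five-membered ring holding an oxygen and the nitrogen N6 side by side. C1 carries a methyl group and is bonded to the ring oxygen. C8 also carries a methyl group and stands between C1 and C3. C3 bears the exocyclic oxygen O5 and is bonded to N6, which has one hydrogen.

In the product N6 is attached to C1, so N6-C1 forms. N6 is no longer attached to the carbonyl carbon, so N6-C3 breaks. The ring oxygen stays on both C1 and N6, so a three-membered ring of C1, that oxygen and N6 results. C1-C8 drops to a single bond, and C3-C8 rises to a double bond. What hangs off C1 in the product is a ketene unit running from C8 through C3 to O5, with the methyl group still on C8.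

At the saddle point four of the labelled atoms, N6, C1, C8 and C3, form a ring, and the bond C3-O5 lies outside it.

Open questions for later: how high is the barrier for this step, what does the product cost relative to the reactant, and how do these numbers differ between levels on the same optimised structures?

Convention before any energy: the level is B3LYP-D3(BJ)/def2-SVP in the gas phase and the energies are given in electronic energy, unless something else is named; a barrier is counted from the minimum at the reactant end of the path.

For the climb at the geometry's own level I have a barrier in electronic energy above the minimum at the reactant end of the path at B3LYP-D3(BJ)/def2-SVP in the gas phase that comes to 88.3 kcal/mol. For the product side the calculation yields a reaction energy of 50.7 kcal/mol in electronic energy between the minima at the two ends of the path at B3LYP-D3(BJ)/def2-SVP in the gas phase.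

Next, the same functional name minus the dispersion term: a barrier in electronic energy above the minimum at the reactant end of the path at B3LYP/def2-SVP//B3LYP-D3(BJ)/def2-SVP in the gas phase that comes to 88.4 kcal/mol, together with a reaction energy of 50.8 kcal/mol in electronic energy between the minima at the two ends of the path at B3LYP/def2-SVP//B3LYP-D3(BJ)/def2-SVP in the gas phase. As for the shift, going from B3LYP-D3(BJ)/def2-SVP to B3LYP/def2-SVP//B3LYP-D3(BJ)/def2-SVP, in electronic energy in the gas phase, moves the barrier, counted from the minimum at the reactant end of the path, by 0.1 kcal/mol, which counts as about the same.

Now the two single points in the other basis set. One of them has a barrier in electronic energy above the minimum at the reactant end of the path at M06-2X/def2-TZVP//B3LYP-D3(BJ)/def2-SVP in the gas phase that comes to 88.9 kcal/mol. Its companion number is a reaction energy of 44.4 kcal/mol in electronic energy between the minima at the two ends of the path at M06-2X/def2-TZVP//B3LYP-D3(BJ)/def2-SVP in the gas phase. Against the starting level, going from B3LYP-D3(BJ)/def2-SVP to M06-2X/def2-TZVP//B3LYP-D3(BJ)/def2-SVP, in electronic energy in the gas phase, moves the barrier, counted from the minimum at the reactant end of the path, by 0.6 kcal/mol, which counts as about the same.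

The remaining single point comes with a barrier in electronic energy above the minimum at the reactant end of the path at ωB97M-V/def2-TZVP//B3LYP-D3(BJ)/def2-SVP in the gas phase that comes to 87.1 kcal/mol. Alongside it stands a reaction energy of 45.7 kcal/mol in electronic energy between the minima at the two ends of the path at ωB97M-V/def2-TZVP//B3LYP-D3(BJ)/def2-SVP in the gas phase. For the shift here, going from B3LYP-D3(BJ)/def2-SVP to ωB97M-V/def2-TZVP//B3LYP-D3(BJ)/def2-SVP, in electronic energy in the gas phase, lowers the barrier, counted from the minimum at the reactant end of the path, by 1.2 kcal/mol.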